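The bonds to account for carry the labels of `C[n:7]1[n:8][c:1](-c2ccc(Br)cc2)[o:6][c:2]1=O>>C[N-:7][N+:8]#[C:1]c1ccc(Br)cc1.O=[C:2]=[O:6]`. The step drawn here, read from left to right, is a loss of carbon dioxide from a 1,3,4-oxadiazol-2(3H)-one to a nitrile imine. Two bonds break, C1-O6 and N7-C2, and the drawing has none that forms between atoms unbonded in the reactant. The reactant is a five-membered ring, made up of N7, N8, C1, O6 and C2. N7 carries a methyl group, C1 carries a para-bromophenyl group, and C2 carries a carbonyl oxygen outside the ring. One product holds C2, O6 and that carbonyl oxygen: C2-O6 rises to a double bond, and C2 becomes the central carbon of carbon dioxide. The other product is an open chain of C1, N8 and N7, with C1-N8 drawn as a triple bond. In that chain N8 bears a formal positive charge and N7 a formal negative charge, whereas the reactant is drawn with no formal charges. The chain as a whole is neutral. One level serves throughout, B3LYP-D3(BJ)/def2-SVP, and the energies are electronic; each barrier stands above the reactant at its lowest located minimum; nothing was optimised in a solvent model: the gas-phase geometries are kept, and the energy in such a model is computed on them as they are. This step's barrier is 55.1 kcal/mol in the gas phase and 51.5 kcal/mol in a conductor-like polarizable continuum model of acetonitrile, and the shift is -3.6 kcal/mol. With 111 steps of this class counted, the barrier shifts by a median of -4.0 kcal/mol, in eight of ten steps by -5.4 kcal/mol to -2.7 kcal/mol; this step belongs to those counted and lies within that span. Where a further step of this class comes in, its barrier in the gas phase less 4.0 kcal/mol stands for the one in the conductor-like model of acetonitrile; the margin that goes with the estimate is 1.4 kcal/mol, the farthest that the span runs from its median; the margin speaks of the shift alone and leaves open whether the continuum model is right. Carried out on this step, the rule gives 55.1 kcal/mol less 4.0 kcal/mol, that is 51.1 kcal/mol; computed in the conductor-like model of acetonitrile, the barrier is 51.5 kcal/mol; the gap, 0.4 kcal/mol, lies inside the margin; without the 4.0 kcal/mol of the rule the gap is 3.6 kcal/mol.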